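Isobutyl member: `CC(C)CC1([S@H+:1][SiH2-:4])CC1>>CC(C)CC1([S:1][SiH3:4])CC1`. Tert-butyl member: `CC(C)(C)C1([S@@H+:1][SiH2-:4])CC1>>CC(C)(C)C1([S:1][SiH3:4])CC1`.

One class holds both reactions shown: taken from left to right as drawn, either one is a shift of a hydrogen from sulfur to silicon in the Lewis adduct of a silylene with a single thiol molecule, the second half of the insertion into the S-H bond, computed in the gas phase.

Both reactions share a cyclopropane ring in which one ring carbon carries sulfur S1. On the left-hand side of each, S1 bears a formal positive charge and is bonded to hydrogen H1 and to silicon Si4, and Si4, with two other hydrogens, bears a formal negative charge. On the right-hand side stands a neutral molecule with the former H1 on Si4, which now has three hydrogens. The Si4-H1 bond is new on that side, the S1-H1 bond is lost, and both formal charges are gone. The one group changed is the substituent on the ring carbon that carries S1: isobutyl in the isobutyl member, tert-butyl in the tert-butyl member. On both sides of each reaction it stands on that ring carbon, next to S1, so one atom separates it from S1 and two separate it from Si4.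

Lower means further towards the negative; at 1.0 kcal/mol or less apart, two reaction energies are too close to call; one definition serves both members: right-hand side less left-hand side, taken between the reactant and the product, each at its lowest located minimum; neither the kind of energy nor the medium changes: each number is an electronic reaction energy in the gas phase; the same structures, those optimised at B3LYP-D3(BJ)/def2-SVP, are used at both levels.

Taken at B3LYP-D3(BJ)/def2-SVP, the reaction energy is -43.6 kcal/mol in the isobutyl member's case and -42.0 kcal/mol in the tert-butyl member's; the isobutyl member's reaction energy is the lower of the two, by 1.6 kcal/mol.

At ωB97M-V/def2-TZVP, -44.2 kcal/mol is computed as the reaction energy of the isobutyl member, -43.4 kcal/mol as that of the tert-butyl member; neither is named as the lower, since 0.8 kcal/mol is too close to call.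

The tert-butyl member's reaction energy less the isobutyl member's equals the energy of an exchange on paper, in which the tert-butyl member's reaction runs forwards and the isobutyl member's backwards.

Between B3LYP-D3(BJ)/def2-SVP and ωB97M-V/def2-TZVP the shifts in reaction energy are -0.6 kcal/mol for the isobutyl member, -1.4 kcal/mol for the tert-butyl member; with its sign, the difference is +1.6 kcal/mol before and +0.8 kcal/mol after the change, 0.8 kcal/mol apart.

Within the class (123 counted pairs from 117 reactions), one reaction energy shifts by 1.4 kcal/mol and a pair's difference by 0.4 kcal/mol (median sizes); in eight pairs out of ten the difference changes by 0.7 kcal/mol at most; a lower member can be named at B3LYP-D3(BJ)/def2-SVP in 60 pairs: at ωB97M-V/def2-TZVP the same member is lower in 49, the other in none, and the call is too close in 11; the pairs counted for the class include this pair.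

Given a further pair from this class, carry the difference at B3LYP-D3(BJ)/def2-SVP over unchanged; eight times out of ten the difference at ωB97M-V/def2-TZVP lies within 0.7 kcal/mol of that; of the 60 ranked pairs the ranking survives in 49; one reaction energy alone shifts by 1.4 kcal/mol in the median, at least double the 0.4 kcal/mol of a difference; the counts compare one setting with the other and give no verdict on either level.

Held against that rule, this pair's difference changes by 0.8 kcal/mol, outside the rule's 0.7 kcal/mol; and a ranking is possible at B3LYP-D3(BJ)/def2-SVP (the isobutyl member lower) but not at ωB97M-V/def2-TZVP.

How often such an estimate holds was counted on some computed cases of the class; for further cases it may hold less often.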